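The forecaster reasoned with no number of the calculation in view, from the structures, the list of changing bonds, the level and the medium. The reaction as drawn is `[H]/N=C(/C)[C:2](=C)/[N+:9](O)=[C-:3]/[H]>>[H]/N=C(/C)[C:2](=C)/[CH:3]=[N:9]/O`. In the reactant, N9 carries the hydroxyl group and a positive formal charge, and it is bonded to C2. N9 is also doubly bonded to C3, which bears one hydrogen and a negative formal charge. C2 carries a methylene end and a neighbouring carbon with a methyl group and an imine group. In the product, C2 is joined to C3, while C3 is doubly bonded to N9, which keeps its hydroxyl group. The new bond is C2-C3, and C2-N9 breaks, so C2 moves from nitrogen to carbon and an oxime is left.

The forecaster pictured C2 sliding from N9 to C3 through a bridged arrangement. The forecaster reasoned that the unsaturated group should shift readily because its pi system could accept partial bonding from N9 and C3 at once. The forecaster thought that the hydroxyl on N9 would make nitrogen a poorer partner for carbon, so that C2 should leave N9 comparatively easily. The forecaster inferred a value for the barrier from these two points. The forecaster expected the forming C2-C3 bond to be still long at the transition state. The forecaster expected C2-N9 to be stretched from its iminium value. The forecaster concluded that the transition state would be central, with the making and the breaking of the bonds about evenly advanced.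

The energies come next, and energies are given in electronic energy at M06-2X/def2-TZVP//B3LYP-D3(BJ)/def2-SVP in the gas phase, unless something else is named, and a barrier is counted from the minimum at the reactant end of the path. With the saddle point and the minima on both sides kept as optimised at B3LYP-D3(BJ)/def2-SVP, the barrier in electronic energy above the minimum at the reactant end of the path in the gas phase comes to 43.2 kcal/mol at B3LYP-D3(BJ)/def2-SVP, 43.2 kcal/mol at ωB97M-V/def2-TZVP and 42.6 kcal/mol at M06-2X/def2-TZVP. The blind forecast of 26.0 kcal/mol for the barrier in electronic energy above the minimum at the reactant end of the path at M06-2X/def2-TZVP//B3LYP-D3(BJ)/def2-SVP in the gas phase came out 16.6 kcal/mol too low. For the step as a whole, the calculation reports a reaction energy in electronic energy between the minima at the two ends of the path at M06-2X/def2-TZVP//B3LYP-D3(BJ)/def2-SVP in the gas phase that comes to -46.3 kcal/mol.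

The geometry of the saddle point answers the question of the two partial bonds. The optimised structure has C2-C3 measuring 1.81 Å at the transition state, on the way to C2-C3 measuring 1.48 Å at the product end of the path. The blind forecast of 1.95 Å for C2-C3 at the transition state came out 0.14 Å too long, which counts as a hit. For the breaking bond, the path starts from C2-N9 measuring 1.44 Å at the reactant end of the path and passes through C2-N9 measuring 1.59 Å at the transition state. The forecast of 1.70 Å for C2-N9 came out 0.11 Å too long, which counts as a hit.

Bond orders and charges describe the same point in electronic terms, and bond orders are Wiberg bond orders in the IAO basis and charges are IAO charges, at B3LYP-D3(BJ)/def2-SVP. The saddle point has a C2-C3 bond order of 0.47 at the transition state and a C2-N9 bond order of 0.72. The carbon that receives C2 goes from a charge of -0.28 e on C3 at the reactant end of the path to a charge of -0.15 e on C3 at the transition state. On the nitrogen, the values are a charge of 0.12 e on N9 at the reactant end of the path and a charge of 0.00 e on N9 at the transition state. The migrating carbon has a charge of 0.06 e on C2 at the reactant end of the path and a charge of 0.08 e on C2 at the transition state.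

How far the two bonds have come settles the look of the transition state. C2-C3 has made 43% of its change in bond order, and C2-N9 has made 27% of its change in bond order. At the transition state, C2-C3 is further along than C2-N9, with a synchronicity of 0.77 at the transition state. The path runs in one stage. On average the two forming and breaking bonds stand at 35% of their change in bond order at the transition state. The blind forecast that the transition state would be central does not hold: this is an early transition state.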